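`c1cc(-c2ccoc2)[n:2][c:6]([N:4]=[N+:7]=[N-:1])c1>>c1cc(-c2ccoc2)[n:2]2[n:1][n:7][n:4][c:6]2c1`

`Clc1ccc[c:6]([N:4]=[N+:7]=[N-:1])[n:2]1>>Clc1ccc[c:6]2[n:4][n:7][n:1][n:2]12`

The pair shown is made of two reactions of a single class: from left to right as drawn, an azide-tetrazole ring closure each time.

Same in both reactions: the reacting atoms and their labels. The left-hand side is one molecule each time, a six-membered ring with the ring nitrogen N2 and, on the neighbouring ring atom C6, an azide group. That group is an open chain of three nitrogens, with N4 bonded to C6, a formal plus charge on N7 and a formal minus charge on N1. The right-hand side is again one molecule, with no atom added or lost. N1 is now bonded to N2, and the chain has become part of a five-membered ring of C6, N4, N7, N1 and N2, fused to the six-membered ring along C6-N2. The formal charges are gone. The one new bond is N2-N1, and no bond is gone from the drawing. C6-N4 gains double-bond character.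

The changed group is a furan ring, bonded through one of its carbons, in the 3-furyl member and a chlorine atom in the chloro member. On both sides of both reactions it sits on the other ring carbon bonded to N2, so it stands next to N2, the atom that takes the new bond.

Either member's reaction energy is a difference between the reactant and the product, each at its lowest located minimum: right-hand side less left-hand side; reaction energies are ranked with their signs, the more negative being the lower, and not ranked at 1.0 kcal/mol or less apart; only the medium changes; the reaction energies stay electronic and at B3LYP-D3(BJ)/def2-SVP; in the solvent model no structure is relaxed again: reactants and products stand as optimised in the gas phase.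

The 3-furyl member's reaction energy in the gas phase amounts to 0.0 kcal/mol, the chloro member's to 6.8 kcal/mol: a difference of 6.8 kcal/mol, and the 3-furyl member lies lower.

The reaction energies in a conductor-like polarizable continuum model of acetonitrile are -4.6 kcal/mol (the 3-furyl member) and 1.6 kcal/mol (the chloro member), so that the 3-furyl member lies 6.2 kcal/mol lower.

The chloro member's reaction energy less the 3-furyl member's equals the energy of an exchange on paper, in which the chloro member's reaction runs forwards and the 3-furyl member's backwards.

As the medium changes, the 3-furyl member's reaction energy shifts by -4.6 kcal/mol, the chloro member's by -5.2 kcal/mol; the difference reads +6.8 kcal/mol in the gas phase and +6.2 kcal/mol in the conductor-like model of acetonitrile and so changes by 0.6 kcal/mol.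

Within the class (217 counted pairs from 176 reactions), the median shift of a reaction energy is 5.8 kcal/mol in size, the median change of a difference 0.4 kcal/mol; eight in ten differences change by 0.7 kcal/mol or less; of 57 pairs with a lower member in the gas phase, that member is still the lower in the conductor-like model of acetonitrile in 43, the other one in none, and the call is too close in 14; that count includes this pair.

On a further pair from this class, no correction is applied: the difference in the gas phase is taken over in the conductor-like model of acetonitrile, and eight times out of ten that misses by 0.7 kcal/mol or less; the ranking is kept in 43 of 57 ranked pairs; one reaction energy alone shifts by 5.8 kcal/mol in the median, at least double the 0.4 kcal/mol of a difference; agreement between the two settings is counted; the accuracy of the continuum model is a separate matter.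

The rule, applied to this pair, misses by 0.6 kcal/mol, within the 0.7 kcal/mol allowed; the 3-furyl member stays the lower member, in the gas phase and in the conductor-like model of acetonitrile.

How often such an estimate holds was counted on some computed cases of the class; for further cases it may hold less often.

The gas-phase reaction energies are better taken from ωB97M-V/def2-TZVP, which on the same geometries gives -4.7 kcal/mol for the 3-furyl member and +1.3 kcal/mol for the chloro member. In acetonitrile that makes -3.9 kcal/mol for the chloro member, which is downhill, not uphill.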